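The forecaster reasoned at once from size: a nitrone carbon bearing only hydrogens should be small and should raise the reactivity. The step in question, as drawn, is `C=CC[N+:1](=[CH2:5])[O-:4].CS(=O)(=O)[C:9](C)=[CH2:3]>>C=CC[N:1]1[CH2:5][C@@:9](C)(S(C)(=O)=O)[CH2:3][O:4]1`. As drawn, from left to right, this step is a 1,3-dipolar cycloaddition of a nitrone to an alkene. Partner A is `C=CC[N+:1](=[CH2:5])[O-:4]`, which bears N1, O4 and C5, and partner B is `[CH2:3]=[C:9](C)S(C)(=O)=O`, which bears C3 and C9.

What can be read off the structures themselves? In partner A, C5 carries two hydrogens and is double-bonded to N1, which bears a positive formal charge, the negatively charged O4 and an allyl group. In partner B, C9 bears a methyl group and a methylsulfonyl group, and C3 is a terminal methylene. The bonds C5-C9 and O4-C3 form. C5-N1 drops to a single bond, and C9-C3 drops to a single bond. The drawn product holds a ring of five atoms: N1, C5, C9, C3 and O4.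

What should the forming bonds look like at the transition state? The forecaster reasoned that the sulfonyl group should lower the empty orbital of the alkene and put its largest lobe on C3. The forecaster reasoned that the filled orbital of the nitrone should then govern the addition, with its largest lobe on oxygen. The forecaster expected O4-C3 to be the shorter of the two forming bonds. The forecaster expected C5-C9 to stay longer, with C9 bearing two substituents and heading toward a quaternary center. Both bonds should still be long at that point.

And the barrier, and the place of the transition state along the path? The forecaster argued that a small nitrone and a strongly activated alkene should keep the barrier down, and that the substitution at C9 should push it up somewhat. The forecaster pictured a transition state roughly midway along the path, a central one.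

Over how many stages does the path run? The path runs in one stage.

How high is the pass? Unless something else is named, an energy here is an electronic energy at ωB97M-V/def2-TZVP on geometries from B3LYP-D3(BJ)/def2-SVP in the gas phase and a barrier is counted from the separated molecules. Level after level on the same structures (the saddle point and the minima on both sides, from B3LYP-D3(BJ)/def2-SVP), the barrier in electronic energy above the separated molecules in the gas phase reads 4.3 kcal/mol at B3LYP-D3(BJ)/def2-TZVP, 6.7 kcal/mol at ωB97X-D/def2-TZVP and 3.5 kcal/mol at ωB97M-V/def2-TZVP. The blind forecast of 11.0 kcal/mol for the barrier in electronic energy above the separated molecules at ωB97M-V/def2-TZVP//B3LYP-D3(BJ)/def2-SVP in the gas phase turned out 7.5 kcal/mol too high. The step as a whole carries a -35.9 kcal/mol reaction energy at ωB97M-V/def2-TZVP//B3LYP-D3(BJ)/def2-SVP in the gas phase, in electronic energy, between the separate, relaxed molecules of the two sides.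

How long are the two forming bonds at the saddle point? The calculation finds C5-C9 at 2.20 Å at the transition state. The forecast of 2.38 Å for C5-C9 turned out 0.18 Å too long. For the oxygen end, the optimised structure has O4-C3 at 1.95 Å. The forecast of 2.06 Å for O4-C3 turned out 0.11 Å too long, which counts as a hit. The finished ring ends up with C5-C9 at 1.56 Å at the product end of the path and O4-C3 at 1.43 Å.

What happens to the charges on the reacting atoms? One matter of terms comes ahead of that question: bond orders are Wiberg bond orders in the IAO basis and charges are IAO charges, at B3LYP-D3(BJ)/def2-SVP. On the oxygen, the computed values are O4 with a charge of -0.51 e at the reactant end of the path and O4 with a charge of -0.39 e at the transition state. The nitrone carbon has C5 with a charge of -0.26 e at the reactant end of the path and C5 with a charge of -0.17 e at the transition state. The substituted alkene carbon has C9 with a charge of -0.22 e at the reactant end of the path and C9 with a charge of -0.28 e at the transition state. The methylene end has C3 with a charge of -0.23 e at the reactant end of the path and C3 with a charge of -0.19 e at the transition state.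

How far have the bonds themselves changed at the saddle point? The new links stand at C5-C9 with a bond order of 0.38 and O4-C3 with a bond order of 0.47. Within the old frameworks of the partners there are C5-N1 with a bond order of 1.40, C9-C3 with a bond order of 1.42 and N1-O4 with a bond order of 1.19.

Where, then, does the saddle point lie along the path? C5-C9 has covered 38% of the way to its product bond order, and O4-C3 has covered 46% of the way to its product bond order. The two forming bonds have made 42% of their change in bond order on average, and the structure has a synchronicity of 0.91 at the transition state. The blind forecast that the transition state would be central holds: the saddle point is central.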